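In `C/[N:9]=[N+:4](\C)[N-:1]c1ccc(Br)cc1.C[C:3]#[CH:5]>>C[N:9]1[N:4](C)[N:1](c2ccc(Br)cc2)[CH:5]=[C:3]1C`, two bonds have to be made, N9-C3 and N1-C5, while N9-N4 drops to a single bond and C3-C5 goes from a triple bond to a double bond. As drawn, from left to right, this step is a 1,3-dipolar cycloaddition of an azimine to an alkyne.

The azimine, `C/[N:9]=[N+:4](\C)[N-:1]c1ccc(Br)cc1`, is an open chain of three nitrogen atoms. N9 stands at one end, carries a methyl group and is joined by the drawn double bond to N4, the middle atom. N4 bears the second methyl group and the formal positive charge. N1 stands at the other end, bears the formal negative charge and is joined to a phenyl ring with a bromine atom para to N1. None of the three nitrogen atoms carries a hydrogen.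

The alkyne, `[CH:5]#[C:3]C`, is propyne. Its two reacting carbons differ as drawn: C3 is the internal alkyne carbon and bears a methyl group, and C5 is the terminal one and bears a hydrogen. The drawn product pairs the ends in one way: N9, the chain end with the methyl group, meets C3, the carbon with the methyl group, and N1, the chain end with the aryl ring, meets C5, the carbon with the hydrogen. The aryl ring and the three methyl groups hold no bond among those that change.

The new ring in `C[C:3]1=[CH:5][N:1](c2ccc(Br)cc2)[N:4](C)[N:9]1C` has five members, three nitrogen atoms and two carbon atoms, closed by N9-C3 and N1-C5. Each ring nitrogen now has three single bonds and no formal charge, and the ring keeps one double bond, between the carbon with the methyl group and the carbon with the hydrogen.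

Electronic energies in the gas phase, barriers from the separated molecules; both levels on geometries from B3LYP-D3(BJ)/def2-SVP. At B3LYP/def2-SVP this step's barrier is 23.8 kcal/mol, at B3LYP-D3(BJ)/def2-SVP 14.8 kcal/mol: a move by -9.0 kcal/mol. Among the 255 steps of its class computed alike the median move is -8.8 kcal/mol; between -10.2 kcal/mol and -7.4 kcal/mol lie eight of ten: this step lies inside that span. For a next step of this class computed alike: add the class's median to the barrier at B3LYP/def2-SVP and allow for 1.4 kcal/mol: so near the sum came to the barrier at B3LYP-D3(BJ)/def2-SVP in eight of ten or more of these steps. On this step itself 23.8 kcal/mol with the median added gives 15.0 kcal/mol, 0.2 kcal/mol from the 14.8 kcal/mol at B3LYP-D3(BJ)/def2-SVP: within that allowance.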